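`C[C:2](C)=[C:8](N)/[CH:7]=[C:3](/C)N`

Question: which bonds have to be made and broken among C2, C3, C7 and C8 in `C[C:2](C)=[C:8](N)/[CH:7]=[C:3](/C)N>>C[C:2]1(C)[C:8](N)=[CH:7][C:3]1(C)N`, and what barrier does this step have among steps of its kind? What changes in this step is this: a carbon-carbon bond forms, a carbon-carbon single bond becomes a double bond and two carbon-carbon double bonds become single bonds; the class of this step holds steps that start from one molecule, taken from a public data set and computed anew, that share one pattern of such changes with it. In the steps of one class the same bonds change and the same ones share an atom; the members have at most 10 non-hydrogen atoms. The reactant is an open-chain conjugated diene whose four-carbon chain runs C2, C8, C7, C3, with double bonds at C8-C2 and C3-C7 and a single bond at C8-C7. C2, at one end of the chain, carries two methyl groups. C8 carries an amino group, C7 a hydrogen, and C3, at the other end, a methyl group and a second amino group. The new bond C3-C2 forms between the two chain ends, and it is the one bond to be made. No bond breaks outright: C8-C2 drops to a single bond, C3-C7 drops to a single bond, and C8-C7 rises to a double bond. At the saddle point the reacting atoms form a ring of four atoms. The product is a cyclobutene, with its double bond at C8-C7. C2 is now a saturated carbon with four carbon neighbours, and C3 is a saturated ring carbon bearing the methyl group and the amino group. Geometries from B3LYP-D3(BJ)/def2-SVP; on them electronic energies in the gas phase, barriers from the minimum at the reactant end of the path. This step's barrier is 48.4 kcal/mol at B3LYP/def2-SVP and 46.8 kcal/mol at B3LYP-D3(BJ)/def2-SVP: it moves by -1.6 kcal/mol. Among the 388 steps of its class computed alike the median move is -0.5 kcal/mol; between -1.2 kcal/mol and +0.1 kcal/mol lie eight of ten: this step lies under the lower end of that span. A small median move, -0.5 kcal/mol: what counts on a next step of this class computed alike is the allowance, 0.7 kcal/mol around the barrier at B3LYP/def2-SVP with the median added: it held in eight of ten or more of these steps. This step's own two misses: 1.6 kcal/mol with nothing added, 1.1 kcal/mol with the median added (47.9 kcal/mol against 46.8 kcal/mol); the second is outside the allowance. This step is one of the 388 steps counted.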